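In `F/[CH:4]=[CH:1]/[CH+][C:6](c1ccccc1)=[CH2:2]>>F[C@@H:4]1[CH2:2][C+:6](c2ccccc2)C=[CH:1]1` one bond has to be made, C2-C4, and none has to be broken outright. C2-C6 and C1-C4, both drawn double on the left, each drops to a single bond on the right, while the bond from C1 to the unlabelled central CH rises from single to double. As drawn, from left to right, this step is a 4 pi electrocyclic ring closure of a pentadienyl cation.

Which groups stand at the reacting atoms? C4 bears the fluorine and one hydrogen, C6 bears the phenyl ring, and C2 is a bare methylene end with two hydrogens. The drawn product holds a five-membered carbon ring. C4 is a stereocentre there.

How close have the two ends of the new bond come at the saddle point? The calculation has C2-C4 at 2.47 Å at the transition state, while the finished ring holds C2-C4 at 1.54 Å at the product end of the path.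

How far has each bond travelled on the way from one drawing to the other? The bond orders are of Wiberg's kind, in the IAO basis and the charges are IAO charges, at B3LYP-D3(BJ)/def2-SVP. The forming bond shows a C2-C4 bond order of 0.26 at the transition state. C2-C4 stands at 17% of its change in bond order. The two bonds drawn double on the left carry a C2-C6 bond order of 1.47 and a C1-C4 bond order of 1.36. Where does that place the saddle point between reactant and product? This is an early transition state.

Does charge move between the two carbons that are joining? The calculation assigns C2 with a charge of -0.17 e at the reactant end of the path and C4 with a charge of 0.31 e. Then come C2 with a charge of -0.20 e at the transition state and C4 with a charge of 0.28 e.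

How high is the climb to this point, and where does the step end? Unless something else is named, an energy here is a free energy (low modes after Grimme, 1 atm) at ωB97M-V/def2-TZVP on geometries from B3LYP-D3(BJ)/def2-SVP in the gas phase, and a barrier is counted from the reactant at its lowest located minimum. The calculation gives a 7.6 kcal/mol barrier in free energy (low modes after Grimme, 1 atm) above the reactant at its lowest located minimum at ωB97M-V/def2-TZVP//B3LYP-D3(BJ)/def2-SVP in the gas phase. The step as a whole comes with a reaction energy in free energy (low modes after Grimme, 1 atm) between the separate, relaxed molecules of the two sides at ωB97M-V/def2-TZVP//B3LYP-D3(BJ)/def2-SVP in the gas phase that comes to -25.3 kcal/mol.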